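Which groups sit on the reacting atoms? In the reaction as drawn, `C[C@:6]12C(CO)=[CH:5][C@H:3]([N:2]=[N:10]1)[N:7]=[N:8]2>>C[c:6]1c(CO)[cH:5][cH:3][n:2][n:10]1.[N:7]#[N:8]`, C6 carries a methyl group and C3 a hydrogen, and the ring carbon bonded to C6 bears a hydroxymethyl group and is doubly bonded to C5.

As drawn, from left to right, this step is a retro-Diels-Alder loss of dinitrogen from the bicyclic adduct of an azine and an alkyne.

What is the molecule on the left? It is one bicyclic compound with C6 and C3 as its bridgeheads. Three bridges of two atoms each span them: N10 and N2, N8 and N7, and the carbon-carbon double bond that ends at C5.

What stands on the right? There are two molecules: a pyridazine, a six-membered ring that holds the adjacent nitrogens N2 and N10, and dinitrogen, made of N7 and N8.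

Which bonds are gone? C6-N8 breaks and N7-C3 breaks, in the same step. No bond on the right joins two atoms that are unbonded on the left. C6 and C3 each hold four bonded neighbours on the left and three on the right.

Which bonds change in kind? N8-N7 rises to a triple bond. In the new ring, C6-N10 and C3-N2 rise to double bonds and N2-N10 drops to a single bond. C3-C5 gains double-bond character.

Both reaction energies are differences between the separate, relaxed molecules of the two sides, product side less reactant side; geometries, harmonic frequencies and energies are all computed at B3LYP-D3(BJ)/def2-SVP in the gas phase; the class is one in which one molecule becomes two; each species counts as an ideal gas at 1 atm, 298.15 K. This step's reaction energy is -58.7 kcal/mol in electronic energy and -72.3 kcal/mol in free energy: a correction of -13.6 kcal/mol. One molecule ends as two, so vibration has turned into free motion: the entropy term alone comes to -12.6 kcal/mol; the remaining -1.0 kcal/mol of the correction comes from zero-point energy and thermal enthalpy. Over 8,144 computed steps of every class in which one molecule becomes two (up to 24 non-hydrogen atoms), the corrections centre on a median of -15.1 kcal/mol, with four in five between -17.1 kcal/mol and -13.3 kcal/mol; without a class to go by, the estimate is the electronic reaction energy less 15.1 kcal/mol, give or take 2.0 kcal/mol. The margin is too narrow for some kinds of splitting, though, which take off about 18 kcal/mol. -13.4 kcal/mol is the median correction of 44 counted steps of this one class; four in five of them lie from -14.2 kcal/mol to -13.1 kcal/mol; the step told here stands inside that range. Knowing the class sharpens the estimate: take 13.4 kcal/mol off the electronic reaction energy of a further step to reach the one in free energy, margin 0.8 kcal/mol (how far that range reaches from its median); the two margins come from how far the corrections scatter; the error of the level itself is in neither. For this step the coarser estimate is -73.8 kcal/mol, the computed value -72.3 kcal/mol: 1.5 kcal/mol away, inside the coarser rule's margin of 2.0 kcal/mol. With the class known, -58.7 kcal/mol less 13.4 kcal/mol comes to -72.1 kcal/mol, which leaves 0.2 kcal/mol to the computed -72.3 kcal/mol, inside the class's margin of 0.8 kcal/mol; the nearer estimate is the class's.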